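A: Start with the groups beside the palladium in this step: `[Pd:1]([Br:4])(<-[P:3](C)(C)c1ccccc1)[C@@H:2]([CH2:5]c1cc2c(S(=O)(N=C(N2)N[C@@H](C)C(C)C)=O)s1)C(=O)OC>>[PdH:1]<-1([Br:4])(<-[P:3](C)(C)c2ccccc2)<-[CH:5](=[CH:2]1C(=O)OC)c1cc2NC(=NS(=O)(c2s1)=O)N[C@@H](C)C(C)C`

B: In the starting complex Pd1 bears dimethylphenylphosphine and bromide. The third group is C2, a carbon that bears a methyl ester and joins C5.

A: What hangs on C5?

B: C5 carries H5 and a thiophene ring, and that thiophene is fused to a sulfonyl ring that carries a branched amino side chain.

A: Where do the geometries and energies here come from?

B: OrbMol v2 (a neural network potential) yielded both geometries and energies.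

A: How do I read the marks on the bonds to the metal in that drawing?

B: An arrow marks a ligand atom that lends electrons to the metal, and neighbouring carbons with arrows are held side-on as one unit.

A: Then what kind of step do we have?

B: The step is the loss of a beta hydrogen from a palladium alkyl to the metal.

A: Which bonds change?

B: As drawn, Pd1-H5 forms, and C5-H5 breaks; C5 joins Pd1 as part of the bound alkene.

A: Is the metal already touching that hydrogen before anything happens?

B: The drawing omits it, but at the start H5 and C5 are already held by Pd1, an agostic contact.

A: Which atoms face each other across the metal, and does anything swap sites afterwards?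

B: On Pd1, C2 lies opposite P3 at the start and the former H5 opposite Br4 at the end; rearranged forms were left out.

A: How do the ester and the ring system stand on the alkene at the finish?

B: At the end the two groups on the bound alkene stand on opposite sides of the double bond.

A: Now the shape. How far has the hydrogen left its carbon by the top?

B: In the starting form C5-H5 is 1.24 Å, at the top of the barrier 1.64 Å.

A: And is it already fully on the metal there?

B: At the top of the barrier Pd1-H5 is 1.56 Å, in the final form 1.54 Å.

A: Does C5 hold its place on the metal during the transfer?

B: Pd1-C5 passes from 2.23 Å in the starting form to 2.21 Å at the top of the barrier.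

A: C2 must slip away from the metal as the alkene forms; how far does it go?

B: Pd1-C2 reads 2.15 Å at the top of the barrier, against 2.06 Å in the starting form and 2.30 Å in the final form.

A: Does the C2-C5 link take on its alkene length early?

B: C2-C5 reads 1.41 Å at the top of the barrier, against 1.47 Å in the starting form and 1.36 Å in the final form.

A: What do the ligands do meanwhile?

B: At the top of the barrier Pd1-Br4 comes to 2.48 Å; it is 2.43 Å in the starting form and 2.53 Å in the final form. Pd1-P3 moves from 2.32 Å through 2.28 Å at the top of the barrier to 2.24 Å.

A: Where does the hydrogen sit relative to the phosphorus?

B: At the top of the barrier the angle P3-Pd1-H5 is 86°, in the final form 79°.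

A: What stands behind the energies?

B: OrbMol v2 imitates ωB97M-V/def2-TZVPD, and a small network taught at that level on like steps corrected its electronic energies.

A: Does that include the vibration of the moving hydrogen?

B: Electronic energies contain no zero-point energy, and a hydrogen moves in this step.

A: What is counted, and from where?

B: Values are gas-phase electronic energy, measured from the starting minimum. The step climbs a barrier of 1.4 kcal/mol. The barrier belongs to a single initial conformer.

A: And where does it end?

B: The step ends 4.4 kcal/mol below its start.

A: How far can we trust so shallow a pair of barriers?

B: One barrier of the step, forward or back, lies near the method's error.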